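Let us put the two reactants side by side on the board: `N[CH:5]1[CH2:9][O:8][CH2:4]1` and `N[CH:5]1[CH2:9][O:8][CH:4]1O`. Each is a four-membered ring of three carbons and one oxygen. C5 carries the amino group in both. C9 is a plain methylene between C5 and O8 in both. The one thing we change is the group on C4: hydrogen in one member, hydroxy in the other. C4 is itself a reacting atom, bonded to C5 on one side and to O8 on the other.

What must happen is plain from the drawings, `N[CH:5]1[CH2:9][O:8][CH2:4]1>>N[CH:5]=[CH2:9].[O:8]=[CH2:4]` for the hydrogen member and `N[CH:5]1[CH2:9][O:8][CH:4]1O>>O[CH:4]=[O:8].N[CH:5]=[CH2:9]` for the hydroxy member. The ring bond between C4 and C5 breaks. C9-O8 breaks. C5-C9 rises to a double bond. C4-O8 rises to a double bond. The amino fragment `C=CN` comes out of both reactions, and the other fragment is `C=O` or `O=CO`.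

What would one say from the structures alone? The forecaster reasoned that the amino group is common to both members and could not tell them apart. It reasoned that C4 would carry a growing positive charge at the saddle point, and that the lone pairs of a hydroxy group on C4 would donate into that centre. The forecaster argued that the acid carbonyl of the product would be better stabilised than a simple aldehyde carbonyl, and that part of this would be felt at the saddle point. The forecaster therefore expected the hydroxy member to have the lower barrier, by a small margin.

Before any energy goes on the board, our convention: unless something else is named, an energy here is an electronic energy at B3LYP-D3/TZVP in the gas phase, and a barrier is counted from the reactant as the data set optimised it on its own. The energies are the RGD1 data set's own, at B3LYP-D3/TZVP; the set assigned each saddle point to its reaction with a trained classifier and reports no path followed from any of them at a DFT level; bond orders and charges are ours, at B3LYP-D3(BJ)/def2-SVP on the data set's geometries. On which member comes out where, the blind forecast that the hydroxy member would have the lower barrier holds: the barrier in electronic energy at B3LYP-D3/TZVP in the gas phase (above the reactant as the data set optimised it on its own) for the hydroxy member, 48.5 kcal/mol, is lower than that for the hydrogen member, 63.9 kcal/mol. As for the size of the gap, the blind forecast of 4.0 kcal/mol for the gap by which the hydroxy member would lie below the other, both barriers taken in electronic energy at B3LYP-D3/TZVP in the gas phase (above the reactant as the data set optimised it on its own), came out 11.4 kcal/mol too small. Written as one difference, the barrier in electronic energy at B3LYP-D3/TZVP in the gas phase (above the reactant as the data set optimised it on its own) of the hydroxy member lies 15.4 kcal/mol below that of the hydrogen member.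

Now we look at the two saddle points, in each of which the reacting atoms form a ring of four atoms. The changed group sits on C4, and we ask about its bond to C5 at once: C5-C4 at the transition state of the hydrogen member, 1.86 Å, and C4-C5 at the transition state of the hydroxy member, 1.87 Å, are about the same. Next comes the bond on the far side of O8, where C9-O8 at the transition state of the hydrogen member, 2.14 Å, is longer than that bond at the transition state of the hydroxy member, 2.06 Å.

For how far the bonds have changed we need one more convention: bond orders are Wiberg bond orders in the IAO basis, at B3LYP-D3(BJ)/def2-SVP on the data set's geometries. With that in hand, the mean share of their change in bond order that the two breaking bonds have made at the transition state of the hydrogen member, 54%, and that at the transition state of the hydroxy member, 54%, are about the same. On how evenly the bonds change, the synchronicity at the transition state of the hydrogen member, 0.85, and that at the transition state of the hydroxy member, 0.85, are about the same. In the calculation, the transition state is central in both members. For the energies of the two product sides, the reaction energy in electronic energy at B3LYP-D3/TZVP in the gas phase (between the molecules of the two sides, each as the data set optimised it on its own) for the hydrogen member, 0.2 kcal/mol, is higher than that for the hydroxy member, -11.6 kcal/mol.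

Which length at the transition state goes with the barrier in this pair? In this pair the lower barrier in electronic energy at B3LYP-D3/TZVP in the gas phase goes with the shorter C9-O8 distance at the transition state.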